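In `C[C:9]#[N+:5][N-:4]/[CH:8]=[N:2]/c1ccccc1Cl>>C[c:9]1[n:5][n:4][cH:8][n:2]1-c1ccccc1Cl`, a methyl group sits on C9, an ortho-chlorophenyl group on N2, and a single hydrogen on C8. The step drawn here, read from left to right, is a ring closure of an N-imidoyl nitrile imine to a 4H-1,2,4-triazole. The reactant is an open chain of five atoms in the sequence C9, N5, N4, C8, N2. C9 carries a triple bond to N5, which bears a formal positive charge. Its neighbour N4 bears a formal negative charge and is joined by a single bond to C8, and C8 carries a double bond to N2. The ends of this chain are C9 and N2, each with two neighbours. C9-N2 forms as the one new bond and joins these ends. The product is a five-membered ring of three nitrogens and two carbons, drawn with no formal charges. In its Kekulé form, C8-N2 drops to a single bond, N4-C8 rises to a double bond, and C9-N5 drops to a double bond. N2 now has three neighbours: C8, C9 and a carbon of the aryl ring.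

Every barrier is taken from the reactant at its lowest located minimum; all barriers rest on electronic energies from B3LYP-D3(BJ)/def2-SVP; every structure stays as optimised in the gas phase; a solvent model changes the energy alone. In the gas phase this step's barrier is 3.6 kcal/mol; in a conductor-like polarizable continuum model of acetonitrile it is 5.5 kcal/mol; the shift with the change of medium is +1.9 kcal/mol. In the class as counted, 65 steps, the barrier shifts by a median of +0.9 kcal/mol, in eight of ten steps by +0.1 kcal/mol to +1.4 kcal/mol; this step does not belong to those counted and lies above that span. As for a further step of this class, add 0.9 kcal/mol to the value in the gas phase, and the result estimates that step's barrier in the conductor-like model of acetonitrile, in most cases within 0.8 kcal/mol, the span's greatest distance from the median; what the margin covers is the shift's spread among the counted steps, not a model's error; the margin of this class is larger than half of its median shift (0.8 kcal/mol against 0.9 kcal/mol): in eight of ten counted steps the barrier shifts the same way, by +0.1 kcal/mol at one end and +1.4 kcal/mol at the other, so the class gives the direction and not the size. Worked through for this step, 3.6 kcal/mol plus 0.9 kcal/mol equals 4.5 kcal/mol, beside 5.5 kcal/mol computed in the conductor-like model of acetonitrile; the two lie 1.0 kcal/mol apart, outside the margin; with nothing added the gap would be 1.9 kcal/mol.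

How often such an estimate holds was counted on some computed cases of the class; for further cases it may hold less often.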